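Which groups sit on the reacting atoms of `C[c:7]1c(=O)o[cH:8][cH:4][cH:9]1.CO[C:1]#[CH:3]>>CO[C:1]1=[CH:3][C@@:7]2(C)C(=O)O[C@@H:8]1[CH:4]=[CH:9]2`? On the left stand a six-membered ring with one oxygen atom in it, and an alkyne. In the ring, C7 carries a methyl group, while C8 carries a hydrogen and the ring oxygen. In the alkyne, a methoxy group sits on C1 and a hydrogen on C3.

As drawn, from left to right, this step is a Diels-Alder reaction of a 2-pyrone with an alkyne.

Which bonds are new on the right? C7-C3 forms and C8-C1 forms. The methyl-bearing C7 is joined to the hydrogen-bearing end of the alkyne, and C8, which carries the ring oxygen, is joined to the methoxy-bearing end.

What becomes of the bonds between the reacting atoms? C3-C1, a triple bond in the alkyne, drops to a double bond. With the ring on the left drawn in alternating bonds, C7-C9 and C4-C8 are its two carbon-carbon double bonds. Each drops to a single bond, and C9-C4 rises to a double bond.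

What does the right side hold? It holds one molecule, a bicycle with C7 and C8 as its bridgeheads. Three bridges of two atoms each join them: C3 and C1, C9 and C4, and the carbonyl carbon with the ring oxygen. As drawn, C7 and C8 are stereocentres.

Throughout this class two molecules become one; a single level serves throughout, B3LYP-D3(BJ)/def2-SVP in the gas phase, for geometries and harmonic frequencies too; for both reaction energies the reactant side's energy is taken off the product side's: a difference between the separate, relaxed molecules of the two sides. In electronic energy the reaction energy is -44.9 kcal/mol, with zero-point energy -40.5 kcal/mol: this step's correction comes to +4.4 kcal/mol. The correction is a change in zero-point energy, the energy that every vibration keeps even at absolute zero: one molecule made from two has more vibrations than the two had together. Leaving the class aside and counting all 22,029 computed steps in which two molecules become one, none larger than 28 non-hydrogen atoms, the corrections have their median at +4.5 kcal/mol; +3.4 kcal/mol to +5.6 kcal/mol holds four in five; where no class is known, add 4.5 kcal/mol to the electronic reaction energy and keep a margin of 1.1 kcal/mol. That margin comes from the classes counted, most of them cycloadditions, and holds less often outside them. The 389 steps counted for this class have their median correction at +4.1 kcal/mol, and four in five of the corrections lie between +3.7 kcal/mol and +4.6 kcal/mol; this step's own correction lies inside that range. For a further step of the class: add 4.1 kcal/mol to its electronic reaction energy to obtain the one with zero-point energy; margin 0.5 kcal/mol, that range's farthest reach from its median; such a margin covers the correction alone and says nothing of how accurate either reaction energy is. On this step the coarser rule gives -40.4 kcal/mol against -40.5 kcal/mol computed: 0.1 kcal/mol apart, inside the coarser rule's margin of 1.1 kcal/mol. The class's rule on this step: -44.9 kcal/mol plus 4.1 kcal/mol gives -40.8 kcal/mol, 0.3 kcal/mol from the computed -40.5 kcal/mol, inside the class's margin of 0.5 kcal/mol; here the coarser rule comes nearer.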